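At the reactant end of the path no bond has started to change yet, and the molecule is `C[C:5](=O)[C@@:9]1(C)[CH:8]=[CH:6][C:3](C(=O)C(F)(F)F)=[CH:7]1`. Its ring has five carbons: C9, C8, C6, C3 and C7. C9 is the one saturated ring carbon and it carries no hydrogen; an acetyl group and a methyl group both sit on it. The acetyl group is attached through its carbonyl carbon, C5, which also holds the oxygen and a methyl group of its own. The other four ring carbons make up a diene: C8-C6 and C3-C7 are the double bonds, joined through the single bond C6-C3. C8, C6 and C7 each bear one hydrogen. C3 bears a trifluoroacetyl group, on an inner carbon of the diene. C7 stands between C9 and C3, and C8 stands between C9 and C6.

The whole change, as drawn, is `C[C:5](=O)[C@@:9]1(C)[CH:8]=[CH:6][C:3](C(=O)C(F)(F)F)=[CH:7]1>>C[C:5](=O)[C@@H:8]1[C:9](C)=[CH:7][C:3](C(=O)C(F)(F)F)=[CH:6]1`.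

As drawn, from left to right, this step is a [1,5]-sigmatropic shift of an acyl group around a cyclopentadiene ring.

Reading the two sides atom by atom, reactant and product are neutral isomers, and C5 has changed its partner in the ring. The C5-C9 bond breaks and the new bond C5-C8 forms. C8 and C9 are neighbours in the ring, so the acetyl group ends up on the next carbon along. At the carbon it leaves, C9, the methyl group stays in place. At the carbon it reaches, C8, the hydrogen stays in place. C5 keeps its oxygen and its methyl group throughout, and the trifluoroacetyl group stays on C3.

Four ring bonds change their order as well. C9-C7 rises to a double bond, and C6-C3 rises to a double bond. C8-C6 drops to a single bond, and C3-C7 drops to a single bond.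

In the product the ring still has five carbons, and C8 is now the saturated one, bearing the acetyl group and its hydrogen. The new diene runs from C9 through C7 and C3 to C6, with C3-C7 as its single bond. C9 sits at one end of that diene with its methyl group, and C3 is again an inner carbon with its trifluoroacetyl group.

Counted from the minimum at the reactant end of the path, the energies are electronic, at B3LYP-D3(BJ)/def2-SVP in the gas phase; how far a bond has come is measured by the share made of its change in Wiberg bond order from end to end of the path.

This step's barrier is 21.5 kcal/mol and its reaction energy -1.8 kcal/mol.

The saddle point has C5-C8 at 2.01 Å (bond order 0.35) and C5-C9 at 2.03 Å (bond order 0.34).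

The 97 steps of its class, computed alike, have a median of 50% for how far the two forming and breaking bonds have come at the saddle point, and eight of ten lie between 48% and 52%; here it is 50% on the mean: this step lies inside that span.

Of these steps the half with a reaction energy of -1.7 kcal/mol or under has its saddle points at a median of 49%, the other half at 50%: within a point of each other: in this class the two halves do not part; this step is of the half with the lower reaction energies.

Over 116 classes computed alike the classes' saddle points lie at a median of 27% in the most downhill third of the classes, by their median reaction energies (-107.7 kcal/mol to -31.9 kcal/mol), of 40% in the middle third and of 51% in the third at the uphill end (-6.0 kcal/mol to +37.8 kcal/mol); this step's class, at -1.7 kcal/mol, stands in the last third; for related steps textbooks know this direction, the more downhill the earlier the saddle point, as the Hammond postulate.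

Within 2 points of the median of this step's class: there lie eight of ten or more of its steps, and so much a next step of the class has to allow for.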